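The drawn structures come first: `C1(CCC=C)([C@@H](c2c(cccc2)NC1=O)O[CH3:4])CCC=C.c1cc2C([N:1](C(c2cc1)=O)[O:6])=O>>O([C@@H]1c2c(cccc2)NC(=O)C1(CCC=C)CCC=C)[CH2:4].c12ccccc1C([N:1]([OH:6])C2=O)=O`. I read the left side. The substrate is `C(C=C)CC1(C(=O)Nc2ccccc2[C@H]1O[CH3:4])CCC=C` and the phthalimide oxyl is `[N:1]1([O:6])C(=O)c2c(cccc2)C1=O`. C4 is the methyl carbon of an ether. The ether oxygen is bonded to a ring carbon beside the benzene ring. The neighbouring ring carbon carries two chains with terminal double bonds. H4 is one of the hydrogens on C4. O6 is bonded to N1, and N1 stands between two carbonyl groups. Now the right side. The former H4 is bonded to O6, and C4 has lost it. I commit to that reading: C4-H4 breaks and H4-O6 forms.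

As drawn, the step is a hydrogen atom transfer to the phthalimide N-oxyl radical.

Next I retell a forecast. The forecaster was shown the structures, the bonds that change, the method and what was asked, but no number. The forecaster reasoned that the lone pairs on the ether oxygen should weaken C4-H4 a little. It thought that C4-H4 would stay fairly strong at a primary centre. It reasoned that the new oxygen-hydrogen bond would be noticeably weaker, and that the step should cost energy. It expected a favourable polar match between the electrophilic oxyl and the hydridic C4-H4 bond to lower the barrier somewhat. The forecaster assumed that weak binding of the partners would add only slightly to the height. Loss of zero-point energy should lower the barrier, and stiffening soft modes should raise the free energy a little. The forecaster concluded with a single value for the barrier. A step that costs energy should have a somewhat late transition state. The forecaster pictured H4 closer to O6 in relative terms. It guessed one length for stretched C4-H4 and one for forming H4-O6.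

Now I need energies. For all that comes now, the scale is gas-phase free energy (1 atm, 298 K, Grimme's treatment of low modes), from the complex of the two partners. Behind both energies and geometries stands OrbMol v2 (a neural network potential). The potential imitates ωB97M-V with def2-TZVPD. A small network trained on like steps at the potential's target DFT level corrected the electronic energies.

How high is the step? The calculation arrives at a 19.9 kcal/mol barrier. The blind guess of 17.0 kcal/mol for the barrier was 2.9 kcal/mol too low. The other energy I want is a 12.0 kcal/mol reaction energy, between the two end minima, where the products remain together as one complex. Only one starting arrangement and conformer of the partners was followed.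

Now the geometry. For the bond next to the reacting oxygen I note N1-O6 of length 1.25 Å at the reactant end, N1-O6 measuring 1.33 Å at the transition state and N1-O6 measuring 1.36 Å at the end of the path.

On to the breaking bond. The reactant shows C4-H4 at 1.09 Å at the reactant end. The saddle point shows a C4-H4 distance of 1.30 Å. The guess of 1.31 Å for C4-H4 came out 0.01 Å too long.

The forming bond is my final question. The product has an H4-O6 separation of 0.99 Å at the product end of the path. The saddle point has an H4-O6 distance of 1.26 Å. The forecast of 1.20 Å for H4-O6 lay 0.06 Å too short. Thermal terms were taken from the potential without the correction.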